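Bonds to track by label in `C/[CH:2]=[S+:1]/[O-:6].CC(C)C(=O)[CH:8]=[CH2:5]>>CC(C)C(=O)[C@H:8]1[C@H:2](C)[S:1][O:6][CH2:5]1`: C2-C8 and O6-C5 are the two that form, and no bond breaks outright as drawn. As drawn, from left to right, this step is a 1,3-dipolar cycloaddition of a sulfine (a thiocarbonyl oxide) to an alkene. This sulfine has two forms, and this step starts from the one with the larger group on carbon across from the oxygen; its barrier and reaction energy count from that form alone. The sulfine is a chain of three heavy atoms: C2 carries a methyl group and a hydrogen and is double-bonded to S1, which bears the formal positive charge, and S1 is singly bonded to O6, which bears the formal negative charge. The alkene is a ketone: C8 is double-bonded to the terminal methylene carbon C5, and C8 also carries a hydrogen and the carbonyl carbon, whose other substituent is an isopropyl group. C2-S1 and C8-C5 each drop to a single bond. New in the product is a five-membered ring with neutral sulfur and oxygen next to each other in it; C2 and C8 are now stereocentres, each bearing a hydrogen and its original substituent. The saddle point is exo and s-trans, with the carbonyl oxygen on the side of its bond to C8 away from the double bond C8-C5. Measured from the separated molecules, the two barriers share one level, B3LYP-D3(BJ)/def2-SVP in the gas phase, which also gave geometries and harmonic frequencies; in this class two molecules meet at the saddle point. The energy that vibrations keep at absolute zero, the zero-point energy, differs between starting point and saddle point: that difference is added to the electronic barrier. This step has an electronic barrier of 4.1 kcal/mol; with zero-point energy it stands at 6.1 kcal/mol: a correction of +2.0 kcal/mol. Among 491 steps of this class the correction runs from +1.3 kcal/mol to +1.8 kcal/mol in four cases of five, with +1.5 kcal/mol as its median; the step told here lies over that range. With 1.5 kcal/mol added, the electronic barrier met the barrier with zero-point energy within 0.3 kcal/mol in at least four of five counted steps; the same serves for a further step of the class. Applied here the rule yields 5.6 kcal/mol, the calculation 6.1 kcal/mol; that leaves 0.5 kcal/mol, which is outside the margin.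

How often such an estimate holds was counted on some computed cases of the class; for further cases it may hold less often.

A basis as small as def2-SVP describes oxidised sulfur poorly. This step's electronic barrier is better taken from ωB97M-V/def2-TZVP, which on the same geometries gives 15.7 kcal/mol.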